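`N[c:7]1[cH:5][c:9](O)[nH][cH:2]1`

Take the drawing as it stands, with an amino group on C7 and a hydroxyl group on C9: `N[c:7]1[cH:5][c:9](O)[nH][cH:2]1>>N[C:7]1=[CH:5][C@:9]2(O)N[C@H:2]12`. This step is classed by the bonds that change in it: a carbon-carbon bond forms, an aromatic carbon-carbon bond becomes a double bond, two aromatic carbon-carbon bonds become single bonds and two aromatic carbon-nitrogen bonds become single bonds; the other members are steps that start from one molecule, taken from two public data sets and computed anew, that share this pattern. Membership goes by the changing bonds and by which of them share an atom, not by what else the molecule bears; the largest member has 9 non-hydrogen atoms. What is the reactant? It is a five-membered aromatic ring of four carbons and one nitrogen, and that nitrogen carries a hydrogen. Walk round it from the amino group: C7, then C5 with its hydrogen, C9 with the hydroxyl group, the nitrogen, and C2 with its hydrogen, which is bonded back to C7. You can see that C9 and C2 both sit next to the nitrogen. Which bond is new? C9-C2 forms, joining those two carbons. C9-C5 drops to a single bond, C7-C2 drops to a single bond, and C7-C5 rises to a double bond. What do you get? One bicyclic molecule: a three-membered ring holding the nitrogen and a four-membered ring of carbons alone, sharing the new bond. C9 is now a stereocentre bearing the hydroxyl group and no hydrogen, C2 a stereocentre bearing its hydrogen, and the amino group stands on the new double bond at C7. The geometries come from B3LYP-D3(BJ)/def2-SVP; the barriers, electronic energies in the gas phase, count from the minimum at the reactant end of the path. From B3LYP-D3(BJ)/def2-SVP to ωB97M-V/def2-TZVP this step's barrier goes from 83.9 kcal/mol to 81.0 kcal/mol: by -2.9 kcal/mol. Of its class 60 steps are computed alike: for them that move has a median of -2.7 kcal/mol, and eight of ten lie between -3.5 kcal/mol and -1.8 kcal/mol: this step lies inside that span. Take the barrier at B3LYP-D3(BJ)/def2-SVP of a next step computed alike and add the median of its class; the barrier at ωB97M-V/def2-TZVP should lie within 0.9 kcal/mol of that: of the steps counted, eight of ten or more bear that out. With nothing added this step's barrier at B3LYP-D3(BJ)/def2-SVP lies 2.9 kcal/mol from the one at ωB97M-V/def2-TZVP; the class's median brings it to 81.2 kcal/mol, which is 0.2 kcal/mol off: within the allowance. The 60 steps counted include this step.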